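`FC(F)c1ccc([C:5]#[N+:6][S-:1])cc1.Br[C:9]#[CH:2]>>FC(F)c1ccc(-[c:5]2[n:6][s:1][c:9](Br)[cH:2]2)cc1`

`O=C(c1ccc([C:5]#[N+:6][S-:1])cc1)C(F)(F)F.Br[C:9]#[CH:2]>>O=C(c1ccc(-[c:5]2[n:6][s:1][c:9](Br)[cH:2]2)cc1)C(F)(F)F`

One class holds both reactions shown: taken from left to right as drawn, either one is a 1,3-dipolar cycloaddition of a nitrile sulfide to an alkyne.

One group is swapped between the two reactions: the difluoromethyl member carries a difluoromethyl group where the trifluoroacetyl member carries a trifluoroacetyl group. On the left-hand side of each reaction stand two separate molecules. One is a nitrile sulfide, its chain of C5, N6 and S1 attached through C5 to a benzene ring, with C5 triple-bonded to N6, a formal positive charge on N6 and a formal negative charge on S1. The other is bromoacetylene: C9, carrying the bromine, triple-bonded to C2, carrying the hydrogen. On the right-hand side of each reaction stands one molecule with a five-membered ring holding one sulfur, one nitrogen and three carbons. The ring atoms in sequence are S1, N6, C5, C2, C9. Two bonds are new on that side: C5-C2 and S1-C9. Gone are the triple bonds C5-N6 and C2-C9 and the formal charges on N6 and S1; both of those atom pairs are still bonded, now as ring bonds. The changed group sits on the benzene ring, para to the ring carbon that holds C5, on both sides of each reaction. It stands on none of the atoms whose bonds change and next to none of them: the benzene ring lies between it and C5.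

At neither level is a structure relaxed again: reactants and products stand as optimised at B3LYP-D3(BJ)/def2-SVP; a reaction energy is, for both members, the difference between the separate, relaxed molecules of the two sides, left-hand side subtracted from right-hand side; only the level changes; the reaction energies stay electronic and in the gas phase; lower means further towards the negative; at 1.0 kcal/mol or less apart, two reaction energies are too close to call. The reaction energies at B3LYP-D3(BJ)/def2-SVP are -84.7 kcal/mol (the difluoromethyl member) and -85.2 kcal/mol (the trifluoroacetyl member); the two differ by 0.5 kcal/mol: too close to call. The difluoromethyl member has a reaction energy of -91.3 kcal/mol at ωB97M-V/def2-TZVP, the trifluoroacetyl member one of -92.5 kcal/mol; the difference comes to 1.2 kcal/mol, and the lower value belongs to the trifluoroacetyl member. Subtracting the difluoromethyl member's reaction energy from the trifluoroacetyl member's gives the energy of a formal exchange: the trifluoroacetyl member's reaction forwards, the difluoromethyl member's backwards. The difluoromethyl member's reaction energy shifts by -6.6 kcal/mol between B3LYP-D3(BJ)/def2-SVP and ωB97M-V/def2-TZVP; the trifluoroacetyl member's shifts by -7.3 kcal/mol: the difference goes from -0.5 kcal/mol to -1.2 kcal/mol, a change of 0.7 kcal/mol. From 325 reactions of this class 434 pairs were formed and counted: 0.5 kcal/mol is the median size of a difference's change, 6.5 kcal/mol that of a reaction energy's shift; in eight pairs out of ten the change is 1.1 kcal/mol or less; for the 229 pairs that can be ranked at B3LYP-D3(BJ)/def2-SVP, the ranking at ωB97M-V/def2-TZVP is the same in 199, reversed in 6 and too close to call in 24; the pairs counted for the class include this pair. For one more pair from the class, the difference at ωB97M-V/def2-TZVP can be put equal to the one at B3LYP-D3(BJ)/def2-SVP, a rule that is off by 1.1 kcal/mol or less eight times out of ten; the lower member stays the lower in 199 of 229 pairs that can be ranked; one reaction energy alone shifts by 6.5 kcal/mol in the median, at least double the 0.5 kcal/mol of a difference; the accuracy of either level is not what these counts test. This pair's own difference changes by 0.7 kcal/mol between the two settings, within the rule's 1.1 kcal/mol; at B3LYP-D3(BJ)/def2-SVP no lower member can be named, while at ωB97M-V/def2-TZVP the trifluoroacetyl member lies lower.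

How often such an estimate holds was counted on some computed cases of the class; for further cases it may hold less often.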